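I need the bonds to make and break in `CCOC(=O)c1cc[c:5]([O:2][C:3](OC)=[S:7])cc1>>CCOC(=O)c1cc[c:5]([S:7][C:3](OC)=[O:2])cc1`. C5-S7 forms. C5-O2 breaks. So the ring carbon C5 trades its oxygen for a sulfur. Both of those atoms stay on C3. O2-C3 rises to a double bond. C3-S7 drops to a single bond. C3 keeps its methoxy group through the step. The ethyl ester group stands across the ring from C5, and nothing in it changes as drawn. Four atoms take part, then: C5, O2, C3 and S7.

The step drawn here, read from left to right, is a 1,3 shift of an aryl group from oxygen to sulfur in O-aryl thiono compounds.

I commit to one set of structures now. The saddle point and the minima on both sides were optimised at B3LYP-D3(BJ)/def2-SVP. Every other level here is a single point on those structures. That leaves me with plain questions. How high is the barrier at the geometry's own level? What does M06-2X/6-311+G(d,p) give for this saddle point? What does PBE0-D3(BJ)/def2-TZVP give? How far does each of those two stand from the geometry's own level?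

Energies are given in electronic energy at B3LYP-D3(BJ)/def2-SVP in the gas phase and a barrier is counted from the reactant at its lowest located minimum, unless something else is named.

I take the geometry's own level now. The calculation finds a 42.1 kcal/mol barrier in electronic energy above the reactant at its lowest located minimum at B3LYP-D3(BJ)/def2-SVP in the gas phase. I move on to the next single point. This one comes out at a 45.1 kcal/mol barrier in electronic energy above the reactant at its lowest located minimum at M06-2X/6-311+G(d,p)//B3LYP-D3(BJ)/def2-SVP in the gas phase. One single point remains. It delivers a 40.4 kcal/mol barrier in electronic energy above the reactant at its lowest located minimum at PBE0-D3(BJ)/def2-TZVP//B3LYP-D3(BJ)/def2-SVP in the gas phase.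

Now I leave the saddle point and turn to the two minima, reactant and product. How does the step balance at each level? The optimised pair of minima shows a reaction energy that comes to -12.8 kcal/mol in electronic energy between the reactant and the product, each at its lowest located minimum at B3LYP-D3(BJ)/def2-SVP in the gas phase. Next I write down a reaction energy that comes to -13.3 kcal/mol in electronic energy between the reactant and the product, each at its lowest located minimum at M06-2X/6-311+G(d,p)//B3LYP-D3(BJ)/def2-SVP in the gas phase. I close this list with a reaction energy that comes to -15.3 kcal/mol in electronic energy between the reactant and the product, each at its lowest located minimum at PBE0-D3(BJ)/def2-TZVP//B3LYP-D3(BJ)/def2-SVP in the gas phase.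

Back to the barrier. Only now do I set the single points against the geometry's own level, in the same order as before. Set against B3LYP-D3(BJ)/def2-SVP, M06-2X/6-311+G(d,p)//B3LYP-D3(BJ)/def2-SVP raises the barrier, counted from the reactant at its lowest located minimum, by 3.0 kcal/mol; both barriers are in electronic energy in the gas phase. Set against B3LYP-D3(BJ)/def2-SVP, PBE0-D3(BJ)/def2-TZVP//B3LYP-D3(BJ)/def2-SVP lowers the barrier, counted from the reactant at its lowest located minimum, by 1.7 kcal/mol; both barriers are in electronic energy in the gas phase.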